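`c1ccc(-n2nncc2SC[C:6](c2ccco2)=[O:4])cc1.[RuH2:3]<-1<-2(<-[C-]#[O+])<-[P](C(C)C)(CC[NH:1]2CC[P]1(C(C)C)C(C)C)C(C)C`

I begin with the groups around the ruthenium, Ru3, in this drawing: `c1ccc(-n2nncc2SC[C:6](c2ccco2)=[O:4])cc1.[RuH2:3]<-1<-2(<-[C-]#[O+])<-[P](C(C)C)(CC[NH:1]2CC[P]1(C(C)C)C(C)C)C(C)C>>c1ccc(-n2nncc2SC[C@@H:6](c2ccco2)[O-:4])cc1.[RuH+:3]<-1<-2(<-[C-]#[O+])<-[P](CC[NH:1]2CC[P]1(C(C)C)C(C)C)(C(C)C)C(C)C`. In the starting complex Ru3 carries carbon monoxide and an amine pincer with two diisopropylphosphino arms. Ru3 also carries two hydrides, and one of them is named H3. The amine nitrogen N1 carries H1. In the drawing an arrow marks a bond for which the ligand gives both electrons. Now I look at the partner. It is a ketone. Its carbonyl carbon C6 bears O4, a furan ring and a methylene group. That methylene leads through a sulfur atom to a triazole ring, and the triazole carries a phenyl group. The two molecules make up a single complex at the start. I want numbers for this pair. The source of both energies and geometries is OrbMol v2, a neural network potential. Now I follow the labels. In the drawing C6-H3 forms while Ru3-H3 breaks. In kind, the step is a hydride transfer from ruthenium to a carbonyl carbon, which gives an ion pair. I write down what the drawing leaves open. How far has H3 travelled at the top? Does H1 stay on N1? Does H3 leave the metal entirely at the finish? What does the climb cost? I take the three points in turn. No bond lengths are given for the start and the end, as too few were checked. Next I read the crossing. C6-H3 measures 1.64 Å at the top. Ru3-H3 is 1.77 Å at the top. At the top the angle Ru3-H3-C6 comes to 144°. O4-C6 stands at 1.25 Å at the top. I turn to the amine side. O4···H1 reads 1.91 Å at the top, and at the top N1-H1 is 1.03 Å. The angle N1-H1-O4 is 139° at the top. At the top Ru3-N1 reads 2.20 Å. In the drawn end, C6 carries the former H3, O4, the furan ring and the methylene group. O4 bears the negative charge and Ru3 the positive one. At the end H3 still bridges to Ru3, although the drawing gives no bond. At the end H1 is still on N1 and holds O4, and the two ions lie together as a pair. I come to the energies. Gas-phase electronic energy is meant, counted from the starting minimum; every electronic energy carries a correction from a small network taught on similar steps at ωB97M-V/def2-TZVPD. The climb costs a 7.6 kcal/mol barrier. Just one starting arrangement and conformer of the partners was followed. The second minimum sits 2.2 kcal/mol above the first. I also note a return barrier of 5.4 kcal/mol. OrbMol v2 was trained to match ωB97M-V in def2-TZVPD. Zero-point energy is not part of the electronic energies, while a hydrogen moves in this step. I mark one last limit in my notes. Only this one step of the cycle was calculated.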